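`Cl[C:6]#[N+:5][O-:4].CO[C@H](C)[CH:7]=[O:8]`

Five atoms, C6, N5, O4, C7 and O8, form the ring of the reacting atoms at the saddle point of `Cl[C:6]#[N+:5][O-:4].CO[C@H](C)[CH:7]=[O:8]>>CO[C@H](C)[C@@H:7]1[O:4][N:5]=[C:6](Cl)[O:8]1`. As drawn, from left to right, this step is a 1,3-dipolar cycloaddition of a nitrile oxide to a carbonyl group. The nitrile oxide `Cl[C:6]#[N+:5][O-:4]` carries a chlorine atom on C6, which is joined to N5 by a triple bond; N5 bears a formal positive charge, and O4, bonded to N5, bears a formal negative charge. The second molecule, `CO[C@H](C)[CH:7]=[O:8]`, is an aldehyde: C7 bears a hydrogen atom and is double-bonded to O8, and its remaining bond runs to a stereocentre that carries a methoxy group, a methyl group and a hydrogen atom. Two bonds form, each joining an end of the nitrile oxide to an end of the carbonyl group: O4 attaches to the carbonyl carbon in the new bond O4-C7, and the carbonyl oxygen attaches to C6 in the new bond C6-O8. The carbonyl bond O8-C7 drops to a single bond, and the triple bond C6-N5 becomes a double bond. In the product `CO[C@H](C)[C@@H:7]1[O:4][N:5]=[C:6](Cl)[O:8]1` the new bonds close a ring; C7 is a new stereocentre, bearing hydrogen, O4, O8 and the methoxy-bearing side chain, C6 keeps its chlorine atom, and the formal charges on N5 and O4 are gone. B3LYP-D3(BJ)/def2-SVP for energies, geometries and harmonic frequencies alike, ideal gases at 298.15 K and 1 atm each; in this class two molecules meet at the saddle point, and barriers count from the separated molecules. To reach a free energy of activation the electronic barrier is corrected for zero-point energy, for thermal enthalpy and, through minus the temperature times its change, for entropy. This step has an electronic barrier of 6.4 kcal/mol; in free energy it stands at 21.0 kcal/mol: a correction of +14.6 kcal/mol. The entropy term alone comes to +14.5 kcal/mol: at the saddle point two molecules move as one unit, and free motion has turned into vibration. Among 69 steps of this class the correction runs from +12.7 kcal/mol to +14.7 kcal/mol in four cases of five, with +13.7 kcal/mol as its median; the step told here lies inside that range. For a further step of the class: its electronic barrier plus 13.7 kcal/mol, margin 1.0 kcal/mol: enough in at least four of five counted steps. On this step the rule predicts 20.1 kcal/mol, the calculation finds 21.0 kcal/mol, 0.9 kcal/mol away, inside the margin.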